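`O=C(O[CH2:1][C:3]([NH:6][c:5]1ncc(Cl)c[cH:2]1)=[O:7])c1n[nH]c2ccccc12`

The moving part here is C3-N6, the bond joining the carbonyl carbon to the amide nitrogen in `O=C(O[CH2:1][C:3]([NH:6][c:5]1ncc(Cl)c[cH:2]1)=[O:7])c1n[nH]c2ccccc12`. The step is a turn around the carbon-nitrogen bond in an N-aryl amide. N6 carries H6 and the chlorinated pyridine ring through C5, while C3 carries O7 and the methylene C1, which leads on to the indazole ester. Behind both geometries and energies stands OrbMol v2, which is a neural network potential. The ring nitrogen of the pyridine is bonded to C5, and C2 is the ring carbon on the other side of C5. Before the turn H6 stands on the side of O7, and after the turn C5 does.

The forecaster took the start for the unusual cis-type amide, with the ring pointing at the methylene C1, and the end for the ordinary arrangement. It judged the end clearly lower: the ring could lie flat with the amide there, C2 could touch O7 weakly, and the ring nitrogen stayed away from O7, easing the repulsion between those two. H6 could also reach the ester oxygen on C1, a contact the forecaster valued in the gas phase, whereas the start offered only crowding between ring and methylene, probably with some ring twist. It traced the barrier to breaking the conjugation of the nitrogen lone pair with the carbonyl at the saddle. The ring, made electron-poor by its nitrogen and chlorine, already competed for that lone pair, which it thought weakened the amide resonance compared with an alkyl amide, and the oxygen on C1 pushed back a little. It counted the climb from the stable form first, then took away the gap to the higher start. It also pictured C3-N6 losing its partial double bond at the saddle and stretching.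

The scale is gas-phase electronic energy, from the starting form. The profile opens with a climb of 9.8 kcal/mol to the saddle point. The path was traced from one initial conformer. The second minimum sits 5.3 kcal/mol below the first, and the same profile carries a return barrier of 15.1 kcal/mol.

Now the geometry, starting at the axis itself. C3-N6 passes from 1.38 Å before the turn to 1.44 Å in the transition structure and to 1.37 Å after the turn. At the saddle point C3-C1 reads 1.51 Å; it is 1.52 Å before the turn and 1.53 Å after the turn. Two dihedral angles tell the whole turn in brief. The dihedral angle O7-C3-N6-H6 moves from about 15° through 65° at the saddle to about 175°, and the torsion angle O7-C3-N6-C5 runs from about 175° through -68° in the transition structure to about 0°. At the saddle point both groups on N6 lean toward O7, one on each face of the carbonyl plane. Watch the nitrogen too. The angle sum at N6 moves from 358° through about 345° at the saddle point to 360°. Just one of the two paths over the top was followed. N6-C5 turns as well on the way, and the tilt about N6-C5, counted from flat, moves from about 40° through about 25° in the transition structure to about 0°. The potential was built to copy ωB97M-V in def2-TZVPD.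

Time to score the forecast. The guess for the barrier, 13.0 kcal/mol, was 3.2 kcal/mol too high. The guess of -6.0 kcal/mol for the end minus the start ended up 0.7 kcal/mol too low. The guess of 1.44 Å for the axis at the transition state met the computed value.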